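Exam question: in the step `c1ccc(-c2c(non2)S(=O)([CH:9]=[CH2:4])=O)cc1.[C:6](C)(C)C>>C[C:6]([CH2:4][CH:9]S(=O)(c1nonc1-c1ccccc1)=O)(C)C`, which bonds change, what are the bond lengths at the saddle point, and how large is the barrier?

C9 bears the sulfonyl group and one hydrogen. The sulfur of that group also carries a five-membered ring of two nitrogens, one oxygen and two carbons, and this ring bears a phenyl group. C4, the other carbon of the double bond, carries two hydrogens. C6 is the radical carbon of the tert-butyl radical and bears three methyl groups. In kind, the step is an attack of a carbon radical on the methylene end of an alkene that bears a sulfonyl group. One new bond forms, C4-C6, and no bond breaks as drawn. C4-C9 drops to a single bond, and in the product the unpaired electron is drawn on C9.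

How close are C4 and C6 in the transition state, and how much has C4-C9 stretched there? The computed structure has C4-C6 at 2.32 Å at the saddle point and C4-C9 at 1.35 Å at the transition state. The new bond in the product can be set beside this: the calculation finds C4-C6 of length 1.55 Å at the path's product end. For the other bond, the two comparison values are C4-C9 at 1.32 Å in the path's first minimum and C4-C9 at 1.48 Å in the path's last minimum.

How high does the barrier lie, and where does the step finish in energy? Here, energies are gas-phase electronic energy, counted from the complex of the two partners. Energies and structures come from OrbMol v2, a neural network potential. The addition has a barrier of 1.3 kcal/mol. The balance of the step is a reaction energy that comes to -24.0 kcal/mol between the two end minima. The barrier starts from one conformer and arrangement of the partners, and a lower one is not ruled out. The potential mimics ωB97M-V in def2-TZVPD.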